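The forecaster had before it only the two drawn molecules, the product, the list of bonds that change, and the level and medium asked about; of the calculation's numbers it had none. The whole step is `Cl[C:3]#[N+:7][O-:9].CC(C)(C)/[CH:8]=[CH:2]/[N+](=O)[O-]>>CC(C)(C)[C@@H:8]1[C:3](Cl)=[N:7][O:9][C@H:2]1[N+](=O)[O-]`. As to the names used below, partner A is `[O-:9][N+:7]#[C:3]Cl`, which bears C3, N7 and O9, and partner B is `CC(C)(C)/[CH:8]=[CH:2]/[N+](=O)[O-]`, which bears C2 and C8. In partner A a chlorine sits on C3, and C3, N7 and O9 stand in a row, with a formal positive charge on N7 and a formal negative charge on O9. In partner B the tert-butyl group is attached to C8 and the nitro group to C2. Two new bonds are drawn in the product: C3-C8 forms and O9-C2 forms. The product ring that results has five members.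

The forecaster reasoned that the nitro group would pull electron density out of the alkene and would leave the larger share of the empty orbital on C8. It mistook C3 for the nucleophilic end of partner A, which in a nitrile oxide is the oxygen, and so reasoned that C3 would pair with C8 and O9 would close onto C2. The chlorine on C3 was expected to make partner A more reactive and to keep the barrier moderate. The forecaster thought that the tert-butyl group on C8 would work against this by hampering the approach to C8, and that bringing the two partners into alignment would add to the cost. For the geometry it argued that the carbon-carbon contact should be the tighter of the two at the saddle point, with the tert-butyl group expected to stretch it somewhat. The forecaster pictured both partial bonds as still long and both partners as only slightly distorted, so it expected an early transition state.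

The optimised saddle point has the reacting atoms in a ring of five, and it shows a C3-C8 distance of 2.23 Å at the transition state. For this carbon-carbon contact, the forecast of 2.18 Å for C3-C8 came out 0.05 Å too short, which counts as a hit. The other closing contact appears with an O9-C2 distance of 2.34 Å. The forecast of 2.40 Å for O9-C2 came out 0.06 Å too long, which counts as a hit. For reference, the finished ring has a C3-C8 distance of 1.51 Å at the product end of the path and an O9-C2 distance of 1.39 Å.

How far the electrons have moved is a separate question from the distances. For what comes next, the bond orders are of Wiberg's kind, in the IAO basis and the charges are IAO charges, at B3LYP-D3(BJ)/def2-SVP. In these terms C3-C8 has made 29% of its change in bond order at the transition state, and O9-C2 has made 19% of its change in bond order. The calculation also finds that on average the two forming bonds stand at 24% of their change in bond order. On where the saddle point lies along the path, the blind forecast that the transition state would be early holds: this is an early transition state.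

The height of the saddle point remains. Concerning the energies, the level is ωB97M-V/def2-TZVP//B3LYP-D3(BJ)/def2-SVP in the gas phase and the energies are given in free energy (harmonic, 1 atm), unless something else is named; a barrier is counted from the complex of the two partners. The ring closure has a reaction energy in free energy (harmonic, 1 atm) between the minima at the two ends of the path at ωB97M-V/def2-TZVP//B3LYP-D3(BJ)/def2-SVP in the gas phase that comes to -45.7 kcal/mol. The choice of functional was tested on fixed geometries: with the saddle point and the minima on both sides kept as optimised at B3LYP-D3(BJ)/def2-SVP, the barrier in free energy (harmonic, 1 atm) above the complex of the two partners in the gas phase comes to 16.3 kcal/mol at B3LYP-D3(BJ)/def2-SVP, 16.2 kcal/mol at PBE0-D3(BJ)/def2-SVP, 19.4 kcal/mol at ωB97X-D/6-311+G(d,p), 19.8 kcal/mol at ωB97X-D/def2-SVP and 19.8 kcal/mol at ωB97M-V/def2-TZVP. The reference value for the climb is a barrier in free energy (harmonic, 1 atm) above the complex of the two partners at ωB97M-V/def2-TZVP//B3LYP-D3(BJ)/def2-SVP in the gas phase that comes to 19.8 kcal/mol. Set against this number, the blind forecast of 22.0 kcal/mol for the barrier in free energy (harmonic, 1 atm) above the complex of the two partners at ωB97M-V/def2-TZVP//B3LYP-D3(BJ)/def2-SVP in the gas phase came out 2.2 kcal/mol too high.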